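Let us begin at the reactant end of the path, where you still have two separate molecules. One is `C[Si](C)(C)[CH:9]=[N+:5]=[N-:4]`, a chain in which C9 bears the trimethylsilyl group and is joined to N5, and N5 in turn to the terminal N4. The other is `COC[CH:3]=[CH2:7]`, an alkene whose inner carbon C3 bears the methoxymethyl group and whose outer carbon C7 is a plain methylene end. Now look at the product, `COC[C@@H:3]1[C@H:9]([Si](C)(C)C)[N:5]=[N:4][CH2:7]1`. What has been made? A five-membered ring, in which you can walk from C3 to C9, on to N5 and N4, then to C7 and back to C3.

Read the bond changes off the drawings. C9-C3 forms, and N4-C7 forms. Within the alkene, C3-C7 drops to a single bond. Within the silyl partner, C9-N5 drops to a single bond as well. At the transition state the reacting atoms form a ring of five atoms.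

So much you can see with a pencil. What stays open? You have three things to ask. How do the two new bonds stand to each other along the way? Where on the path does the top of the hill lie? And how high is that hill?

To follow bonds that are still in the making you need a yardstick, so let me fix it once: the bond orders are of Wiberg's kind, in the IAO basis and the charges are IAO charges. Energies need a convention too: the level is B3LYP-D3(BJ)/def2-SVP in the gas phase and the energies are given in electronic energy, unless something else is named; a barrier is counted from the complex of the two partners.

Now walk along. Stop close to the top and look at the two gaps that have to close, the one between the two carbons and the one between nitrogen and carbon. How long are they there, and how much bonding do they already carry? In the computed path, 49% into the stretch of the path in which the bonds change, the electronic energy at B3LYP-D3(BJ)/def2-SVP in the gas phase stands at 20.0 kcal/mol above the complex of the two partners; C9-C3 is 2.19 Å long (bond order 0.44), N4-C7 is 2.14 Å long (0.41).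

Where exactly is the top? By the calculation, the transition state comes at 45% of the stretch of the path in which the bonds change.

How high is it? The path's own summit corresponds to a barrier in electronic energy above the complex of the two partners at B3LYP-D3(BJ)/def2-SVP in the gas phase that comes to 20.2 kcal/mol. A second treatment of the same geometries yields a barrier in electronic energy above the complex of the two partners at ωB97M-V/def2-TZVP//B3LYP-D3(BJ)/def2-SVP in the gas phase that comes to 23.0 kcal/mol.

Next, go on toward the product end and look at the same two contacts again, keeping an eye on the energy as you do. What do you find close to the end of the stretch? There, 96% into the stretch of the path in which the bonds change, the electronic energy at B3LYP-D3(BJ)/def2-SVP in the gas phase stands at 11.1 kcal/mol below the complex of the two partners; C9-C3 is 1.68 Å long (bond order 0.92), N4-C7 is 1.63 Å long (0.91).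

That leaves the question about the two new bonds themselves. Does one of them run ahead of the other? Followed over the whole stretch, along the path C9-C3 and N4-C7 change together.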